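On the left stand two molecules, `CN(C)C(=O)[C:3]#[N+:2][N-:7]C` and `C[N:9]=[CH2:8]`. In the first, C3 carries the dimethylamide group and is drawn with a triple bond to N2, which bears the formal positive charge; N7 bears the formal negative charge and a methyl group. In the second, N9 carries a methyl group and a double bond to C8, a methylene end. On the right stands `CN(C)C(=O)[C:3]1=[N:2][N:7](C)[CH2:8][N:9]1C`. The step drawn here, read from left to right, is a 1,3-dipolar cycloaddition of a nitrile imine to an imine.

Two bonds form, C3-N9 and N7-C8. They close a five-membered ring of C3, N2, N7, C8 and N9. N9-C8 drops to a single bond, and C3-N2, drawn triple on the left, is drawn double on the right. The saddle point and the minima on both sides were optimised at B3LYP-D3(BJ)/def2-SVP, and each other level named below is a single point on those geometries. How high is the barrier at each level? How far does that number differ from one level to another? And what reaction energy belongs to each level? Energies are given in electronic energy at B3LYP-D3(BJ)/def2-SVP in the gas phase and a barrier is counted from the separated molecules, unless something else is named.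

The shifts come first. The basis set changes at the first step away from the level of the geometry, and the functional stays. Set against B3LYP-D3(BJ)/def2-SVP, B3LYP-D3(BJ)/6-31G(d)//B3LYP-D3(BJ)/def2-SVP moves the barrier, counted from the separated molecules, by 0.2 kcal/mol: the two values count as about the same; both barriers are in electronic energy in the gas phase. At the next level, the functional and the basis set both differ from those of the geometry. Set against B3LYP-D3(BJ)/def2-SVP, PBE0-D3(BJ)/def2-TZVP//B3LYP-D3(BJ)/def2-SVP raises the barrier, counted from the separated molecules, by 3.1 kcal/mol; both barriers are in electronic energy in the gas phase. A third functional then appears, on the basis set of the previous level. Set against B3LYP-D3(BJ)/def2-SVP, ωB97X-D/def2-TZVP//B3LYP-D3(BJ)/def2-SVP raises the barrier, counted from the separated molecules, by 7.0 kcal/mol; both barriers are in electronic energy in the gas phase.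

Now the barriers themselves, in the same order of levels, beginning at the level of the geometry. The starting value is a barrier of 2.0 kcal/mol above the separated molecules, in electronic energy at B3LYP-D3(BJ)/def2-SVP in the gas phase. For the next level, two zeros are given: the separated molecules and the complex of the two partners. Here the saddle point carries a barrier of 1.8 kcal/mol above the separated molecules, in electronic energy at B3LYP-D3(BJ)/6-31G(d)//B3LYP-D3(BJ)/def2-SVP in the gas phase. The second value is a barrier of 9.2 kcal/mol above the complex of the two partners, in electronic energy at B3LYP-D3(BJ)/6-31G(d)//B3LYP-D3(BJ)/def2-SVP in the gas phase. Keep basis-set superposition in mind: with a double-zeta basis, partners that sit close use each other's basis functions, so the complex and the saddle point both come out a few kcal/mol too low relative to the separated molecules. Two single points remain. The saddle point carries a barrier of 5.1 kcal/mol above the separated molecules, in electronic energy at PBE0-D3(BJ)/def2-TZVP//B3LYP-D3(BJ)/def2-SVP in the gas phase. The final level of the four assigns it a barrier of 9.0 kcal/mol above the separated molecules, in electronic energy at ωB97X-D/def2-TZVP//B3LYP-D3(BJ)/def2-SVP in the gas phase.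

What remains is the energy between the two sides of the step, with the ring closed on the right. The level of the geometry assigns the step a reaction energy that comes to -61.5 kcal/mol between the separate, relaxed molecules of the two sides, in electronic energy at B3LYP-D3(BJ)/def2-SVP in the gas phase. The next entry is a reaction energy that comes to -59.6 kcal/mol between the separate, relaxed molecules of the two sides, in electronic energy at B3LYP-D3(BJ)/6-31G(d)//B3LYP-D3(BJ)/def2-SVP in the gas phase. The third entry is a reaction energy that comes to -63.4 kcal/mol between the separate, relaxed molecules of the two sides, in electronic energy at PBE0-D3(BJ)/def2-TZVP//B3LYP-D3(BJ)/def2-SVP in the gas phase. The fourth entry is a reaction energy that comes to -61.6 kcal/mol between the separate, relaxed molecules of the two sides, in electronic energy at ωB97X-D/def2-TZVP//B3LYP-D3(BJ)/def2-SVP in the gas phase.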